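Which bonds have to be made and broken in `C[Si](C)(C)C[C@@H:9]1[C:1](C)=[C:7](C)[C:2]1=O>>C[Si](C)(C)C/[CH:9]=[C:1](\C)[C:7](C)=[C:2]=O`? Read the labels and you have the list. C2-C9 breaks. C2-C7 rises to a double bond, C1-C9 rises to a double bond, and C7-C1 drops to a single bond. That makes four changes, and you will notice that no bond forms between atoms that stood apart.

What are you looking at on the left? A four-membered ring, a cyclobutenone, which runs C9, C1, C7, C2 and back to C9. C2 is the carbonyl carbon. C1 and C7 are the carbons of the ring double bond, and each bears a methyl group. C9 is the saturated ring carbon, a stereocentre with one hydrogen and the trimethylsilylmethyl group.

What does the ring give up? The single bond between the carbonyl carbon and the saturated carbon, and that is C2-C9. With that link gone, the four carbons stand in an open chain, C9 at one end, C2 at the other, C1 and C7 between them.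

Now count the bonds at each atom of the chain. C9 has lost a partner, and in the drawn product it holds a double bond to C1. C2 keeps its oxygen and holds double bonds to both C7 and that oxygen, so it is the middle carbon of a ketene. Where does the double bond of the reactant end up? In the drawn product, the double bonds stand on either side of C7-C1, with C1-C9 on one side and C2-C7 on the other.

And the substituents? Each stays on its atom: the methyl groups on C1 and C7, the hydrogen and the trimethylsilylmethyl group on C9. The stereocentre at C9 is gone, and the product as drawn is a vinylketene with the trimethylsilylmethyl group trans to C7 across C1-C9.

No structure was relaxed in a solvent: each number there rests on single points at the gas-phase geometries and is set against the gas phase; energies are electronic, at B3LYP-D3(BJ)/def2-SVP, the barrier counted from the minimum at the reactant end of the path; 0.5 kcal/mol or less counts as about the same. In the calculation, the opening of the ring has a barrier of 25.4 kcal/mol in the gas phase. For acetonitrile, the conductor-like model raises the barrier by 1.5 kcal/mol; SMD raises it by 1.7 kcal/mol. For toluene, the conductor-like model raises the barrier by 0.8 kcal/mol; SMD raises it by 1.2 kcal/mol. Acetonitrile leaves the barrier 0.7 kcal/mol above where toluene leaves it, both in the conductor-like model. By charge is meant the IAO charge. The labelled atoms are C1, C2, C7 and C9, the carbons of the ring as drawn, and at them C2-C9 breaks, C2-C7 and C1-C9 rise to double bonds, and C7-C1 drops to a single bond. The labelled atoms bear about as much charge, whatever its sign, at the transition state as at the reactant end of the path. Take 100 steps computed alike whose labelled atoms bear about as much charge, signs aside, at the transition state: acetonitrile in the conductor-like model lowers the barrier in 46 of them, leaves it about the same in 36 and raises it in 18; this step is among the 18 with the higher barrier; in SMD acetonitrile raises this step's barrier.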